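Start at the reactant end of the path, with the two partners as drawn: the carbonyl oxide `CC(C)=[O+][O-]` and the thiol `SCc1cccc(Cl)c1`. With atom labels, the whole change reads `C[C:2](C)=[O+:7][O-:1].Clc1cccc(C[SH:6])c1>>C[C:2](C)([O:7][OH:1])[S:6]Cc1cccc(Cl)c1`. The step drawn here, read from left to right, is an addition of the S-H bond of a single thiol molecule across a carbonyl oxide, computed in the gas phase.

In the carbonyl oxide, C2 carries two methyl groups and is doubly bonded to O7. O7 bears a formal positive charge and is singly bonded to O1, which bears a formal negative charge. In the thiol, S6 holds H6 and is joined to a methylene group, and that methylene group is attached to a benzene ring that also carries a chlorine atom.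

Now read across the arrow. In the product, C2 holds O7, S6 and its two methyl groups, O7 is joined to O1, and O1 carries the former H6. The formal charges on O7 and O1 are gone. Two bonds form, C2-S6 and O1-H6. One breaks, S6-H6. C2-O7 drops to a single bond. So H6 travels from S6 to O1, the far oxygen of the chain, and S6 ends up on C2. The drawing shows what changes. It leaves open where the top of the climb lies and how the changes are timed.

Unless something else is named, an energy here is an electronic energy at B3LYP-D3(BJ)/def2-SVP in the gas phase and a barrier is counted from the complex of the two partners. By bond order is meant the Wiberg bond order in the IAO basis.

In the calculation, with C2, S6, O1 and H6 as the atoms to watch, once 2% of the stretch of the path in which the bonds change lies behind, the electronic energy at B3LYP-D3(BJ)/def2-SVP in the gas phase has come to 3.1 kcal/mol above the complex of the two partners; C2-S6 measures 3.00 Å (bond order 0.06), O1-H6 measures 1.75 Å (0.12), S6-H6 measures 1.39 Å (0.85).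

Where does the transition state lie? The transition state lies at 26% of the stretch of the path in which the bonds change. The calculation gives a barrier that comes to 5.3 kcal/mol above the complex of the two partners, in electronic energy at B3LYP-D3(BJ)/def2-SVP in the gas phase. Beside it stands a barrier that comes to 6.1 kcal/mol above the complex of the two partners, in electronic energy at ωB97M-V/def2-TZVP//B3LYP-D3(BJ)/def2-SVP in the gas phase.

How far have the bond changes come at that top? Judged by how far the bond changes have come at the transition state, 29% on average (under 40% early, over 60% late), the transition state is early; the per cent of the stretch says where it lies on the way, which is another measure.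

Does H6 leave S6 and reach O1 one after the other, or do O1-H6 and S6-H6 change together? Along the path O1-H6 and S6-H6 change together. And at the transition state, has either of these two bonds come further? O1-H6 and S6-H6 are about equally far along at the transition state. Where along the stretch has C2-S6 made half of its change? C2-S6 has made half of its change by 40% of the stretch of the path in which the bonds change. The path runs in one stage.

Back at C2, S6 and O1, once 98% of the stretch of the path in which the bonds change lies behind, the electronic energy at B3LYP-D3(BJ)/def2-SVP in the gas phase has come to 17.7 kcal/mol below the complex of the two partners; C2-S6 measures 2.03 Å (bond order 0.85), O1-H6 measures 0.99 Å (0.78), S6-H6 measures 2.21 Å (0.10). From the point at 98% of that stretch the energy has 8.0 kcal/mol yet to fall to the minimum at the product end of the path. The path as a whole has a -25.7 kcal/mol reaction energy between the minima at the two ends of the path, in electronic energy at B3LYP-D3(BJ)/def2-SVP in the gas phase.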